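In `FC(F)(F)[C:2]1=[C:5](c2cccnc2)[C@@H:6]2CC[C@H:4]1[C:1]2=[O:9]>>[O+:9]#[C-:1].FC(F)(F)[C:2]1=[CH:4]CC[CH:6]=[C:5]1c1cccnc1` the bonds to be broken are C6-C1 and C4-C1, and the bonds to be made are the two new double bonds, C6-C5 and C2-C4. As drawn, from left to right, this step is a cheletropic loss of carbon monoxide from a cyclic ketone to a diene.

The reactant, `[O:9]=[C:1]1[C@H:6]2CC[C@@H:4]1[C:2](C(F)(F)F)=[C:5]2c1cccnc1`, is a bicyclic ketone. Its two bridgehead carbons, C4 and C6, each bear one hydrogen and are linked by three bridges: the carbonyl carbon C1 by itself, a chain of two methylene groups, and the pair C2 and C5, which are joined by a double bond. C1 carries O9 and has C4 and C6 as its two carbon neighbours. C2 is bonded to C4 and bears the trifluoromethyl group. C5 is bonded to C6 and bears a pyridyl ring, attached through a ring carbon that has one carbon between it and the nitrogen. Apart from C1, the carbon skeleton is a six-membered ring made up of C2, C5, C6, the two methylene groups and C4, and C1 spans this ring from C4 to C6.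

In the same step C6-C1 breaks and C4-C1 breaks, and C1 departs with O9. C1-O9, a double bond in the ketone, is drawn as a triple bond in `[C-:1]#[O+:9]`, with a negative formal charge on C1 and a positive one on O9. In the ring, C6-C5 rises to a double bond, C2-C4 rises to a double bond, and C5-C2 drops to a single bond. The remaining product, `FC(F)(F)[C:2]1=[CH:4]CC[CH:6]=[C:5]1c1cccnc1`, is a cyclohexadiene whose two double bonds are linked through C5-C2; C4 and C6 now each bear one hydrogen as alkene carbons.

On geometries from B3LYP-D3(BJ)/def2-SVP throughout: electronic energies in the gas phase, with barriers from the reactant at its lowest located minimum. From B3LYP-D3(BJ)/def2-SVP to ωB97M-V/def2-TZVP this step's barrier goes from 35.4 kcal/mol to 38.0 kcal/mol: by +2.6 kcal/mol. Among the 378 steps of its class computed alike the median move is +2.5 kcal/mol; between +1.2 kcal/mol and +3.4 kcal/mol lie eight of ten: this step lies inside that span. Add the class's median to a barrier at B3LYP-D3(BJ)/def2-SVP: in eight of ten or more of these steps the sum lay within 1.3 kcal/mol of the barrier at ωB97M-V/def2-TZVP; on a next step of the class allow for as much. Held against this step: the sum, 37.9 kcal/mol, lies 0.1 kcal/mol from the barrier at ωB97M-V/def2-TZVP, 38.0 kcal/mol: inside the allowance.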